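Two compounds, one ring, and the drawing tells you where to look. Start with `C[N:3]1[C:8](=[O:6])[C:4](=O)[C:1](Cl)=[C:2]1C1CCC1`: a five-membered ring in which N3 carries a methyl group, C8 and C4 are neighbouring carbonyl carbons, C1 carries chlorine and C2 carries the cyclobutyl group. Its partner, `C[N:3]1[C:8](=[O:6])[C:4](=O)[C:1](Cl)=[C:2]1c1c(F)c(F)c(F)c(F)c1F`, has a pentafluorophenyl group on C2 and is otherwise unchanged.

The step as drawn is `C[N:3]1[C:8](=[O:6])[C:4](=O)[C:1](Cl)=[C:2]1C1CCC1>>C/[N:3]=[C:2](\C1CCC1)[C:1](Cl)=[C:4]=O.[C-:8]#[O+:6]`. N3-C8 and C8-C4 break, and C8 leaves with its oxygen as carbon monoxide. As C8-O6 rises to a triple bond, N3-C2 rises to a double bond, C1-C2 drops to a single bond and C4-C1 rises to a double bond, which leaves an imine and a ketene on one open chain. The changed group sits on C2. That atom stands next to N3, which loses a bond, and it keeps its own three neighbours.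

The forecaster expected the cyclobutyl group to set a neutral reference, with no pi system to offer the forming imine. The forecaster reasoned that an electron-poor pentafluorophenyl ring would accept density arriving at C2 through conjugation with that imine. It also thought that this ring would start partly twisted and would gain conjugation as the ring opens. The forecaster expected these effects to give the pentafluorophenyl member the lower barrier, and it judged that the shared loss of carbon monoxide would outweigh them.

Energies are given in electronic energy at ωB97M-V/def2-TZVP//B3LYP-D3(BJ)/def2-SVP in the gas phase, unless something else is named, and a barrier is counted from the reactant at its lowest located minimum. For the two barriers, the blind forecast that the pentafluorophenyl member would have the lower barrier holds: the barrier in electronic energy above the reactant at its lowest located minimum at ωB97M-V/def2-TZVP//B3LYP-D3(BJ)/def2-SVP in the gas phase for the cyclobutyl member, 51.0 kcal/mol, is higher than that for the pentafluorophenyl member, 45.6 kcal/mol. The barrier in electronic energy above the reactant at its lowest located minimum at ωB97M-V/def2-TZVP//B3LYP-D3(BJ)/def2-SVP in the gas phase of the cyclobutyl member lies 5.4 kcal/mol above that of the pentafluorophenyl member. The blind forecast of 2.0 kcal/mol for the gap by which the pentafluorophenyl member would lie below the other, both barriers taken in electronic energy above the reactant at its lowest located minimum at ωB97M-V/def2-TZVP//B3LYP-D3(BJ)/def2-SVP in the gas phase, came out 3.4 kcal/mol too small.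

Now the transition states of the two members. Charges are IAO charges and bond orders are Wiberg bond orders in the IAO basis, at B3LYP-D3(BJ)/def2-SVP. The transition state is late in both members. The bond to ask about next is N3-C8, on the atom beside C2. The two members are about the same in the share of its change in bond order that N3-C8 has made, the charge on N3 and the charge on C4, all at the transition state.

That leaves the other breaking bond, C8-C4. The share of its change in bond order that C8-C4 has made at the transition state of the pentafluorophenyl member, 73%, is smaller than that at the transition state of the cyclobutyl member, 80%. On C8, the atom that departs with its oxygen, the charge on C8 at the transition state of the pentafluorophenyl member, 0.20 e, is more positive than that at the transition state of the cyclobutyl member, 0.16 e.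

At the end of the step, the reaction energy in electronic energy between the separate, relaxed molecules of the two sides at ωB97M-V/def2-TZVP//B3LYP-D3(BJ)/def2-SVP in the gas phase for the pentafluorophenyl member, 33.5 kcal/mol, is lower than that for the cyclobutyl member, 39.5 kcal/mol. Last come the barriers at the level of the geometries: the barrier in electronic energy above the reactant at its lowest located minimum at B3LYP-D3(BJ)/def2-SVP in the gas phase for the cyclobutyl member, 53.4 kcal/mol, is higher than that for the pentafluorophenyl member, 48.2 kcal/mol.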